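`O[CH:9]=[CH2:5].[H]/N=N\[CH:4]=O`

The bonds of this step change in a ring of four atoms at the saddle point, C4, H4, C9 and C5, and the reaction as drawn is `O[CH:9]=[CH2:5].[H]/N=N\[CH:4]=O>>[H]/N=N\[C:4](=O)[CH2:5][CH2:9]O`. A carbon-carbon bond forms, a carbon-hydrogen bond forms, a carbon-hydrogen bond breaks and a carbon-carbon double bond becomes a single bond: this pattern the step shares with the other members of its class, steps that start from two molecules, all from a public data set, all recomputed at one level. Membership goes by the changing bonds and by which of them share an atom, not by what else the molecules bear; the largest member has 10 non-hydrogen atoms. One molecule is ethenol, `[CH2:5]=[CH:9]O`, a two-carbon alkene. Its C5 is a methylene end with two hydrogens, and its C9 bears a hydroxyl group and one hydrogen. The other molecule, `[H]/N=N\[CH:4]=O`, is a diazene with a formyl group on one nitrogen and a hydrogen on the other. Its C4 is the formyl carbon: it carries a doubly bonded oxygen, that nitrogen, and H4. C4-H4 breaks and C9-H4 forms, which places H4 on the alkene carbon that bears the hydroxyl group. C5-C4 forms between the methylene end and the formyl carbon, and C9-C5 drops to a single bond. The product, `[H]/N=N\[C:4](=O)[CH2:5][CH2:9]O`, is one open chain: C4 now bears C5 where it bore H4, C5 is a methylene group between C4 and C9, and C9 bears two hydrogens and the hydroxyl group. In this class two molecules meet at the saddle point; level, geometries and harmonic frequencies: B3LYP-D3(BJ)/def2-SVP; ideal gases, 298.15 K, 1 atm each; barriers count from the separated molecules. To reach a free energy of activation the electronic barrier is corrected for zero-point energy, for thermal enthalpy and, through minus the temperature times its change, for entropy. This step's barrier: 35.3 kcal/mol in electronic energy, 48.4 kcal/mol in free energy; the correction is +13.1 kcal/mol. Two molecules become one unit at the saddle point, so free motion turns into vibration: the entropy term alone comes to +13.7 kcal/mol. The class is counted over 72 steps: their median correction is +12.5 kcal/mol, and four in five of them fall between +10.0 kcal/mol and +14.5 kcal/mol; the step told here lies inside that range. With only the electronic barrier of a further step in hand: add 12.5 kcal/mol, keep 2.5 kcal/mol as margin; at least four of five counted steps lay inside. Tried on this step: 35.3 kcal/mol and 12.5 kcal/mol add up to 47.8 kcal/mol; the calculation gives 48.4 kcal/mol: 0.6 kcal/mol off, inside the margin.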